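What is the barrier of `C[CH:6]=[N+:5]=[N-:3].C[C:4]([N+](=O)[O-])=[CH2:8]>>C[C@@H:6]1[N:5]=[N:3][C@@:4](C)([N+](=O)[O-])[CH2:8]1`, and how far does it differ from one setting to the next?

Let us take it slowly and start from the drawing. In the diazo compound `C[CH:6]=[N+:5]=[N-:3]`, C6 carries a methyl group and one hydrogen, and it stands next to N5, the middle nitrogen of the diazo group. N5 bears the formal plus charge. Beyond it lies N3, the terminal nitrogen, with the formal minus charge. In the alkene `[CH2:8]=[C:4](C)[N+](=O)[O-]`, C4 carries a methyl group and the nitro group, and its double bond runs to C8, a methylene end with only hydrogens on it.

Now count the atoms each molecule brings. The diazo compound offers a chain of three, C6, N5 and N3, with a free end at each side. The alkene offers two, C4 and C8. Link the ends of the chain to the two alkene carbons and a ring closes.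

The product `C[C@H:6]1[CH2:8][C@:4](C)([N+](=O)[O-])[N:3]=[N:5]1` tells you which end goes where. C6 is bonded to C8, and N3 is bonded to C4. Read around the ring and you meet N3, N5, C6, C8 and C4, five members as drawn. The nitro group therefore stands on the ring carbon attached directly to nitrogen, and the methylene carbon lies between the two substituted carbons. Two bonds form, and no bond breaks as drawn. C6 and C4 each end up with four different groups.

In the calculation, the reacting atoms form a ring of five atoms at the saddle point. That is the one structure whose height you asked about.

Energies are electronic, at B3LYP-D3(BJ)/def2-SVP; the barrier is counted from the complex of the two partners; each number in a solvent rests on single points at the gas-phase geometries and is set against the gas phase; 0.5 kcal/mol or less counts as about the same. The calculation gives this step a barrier of 9.3 kcal/mol in the gas phase. With the conductor-like model, acetonitrile lowers the barrier by 3.4 kcal/mol; toluene lowers it by 1.7 kcal/mol. With SMD, acetonitrile lowers the barrier by 3.2 kcal/mol; toluene lowers it by 1.4 kcal/mol. The conductor-like model and SMD lie within 0.5 kcal/mol of each other in the barrier, for each solvent. Charges are IAO charges. The labelled atoms are C6, the carbon with the methyl group and hydrogen, N5 and N3 of the diazo group, C4, the carbon with the methyl and nitro groups, and C8, the methylene end; at them C6-C8 and N3-C4 form, C6-N5 and C4-C8 each drop to a single bond, and N5-N3 is drawn double on both sides. The labelled atoms bear 0.34 e less charge, whatever its sign, at the transition state than at the reactant end of the path. Of every 100 steps computed alike whose labelled atoms bear over 0.10 e less charge, signs aside, at the transition state, acetonitrile in the conductor-like model lowers the barrier in 31, leaves it about the same in 36 and raises it in 33: this step is one of the 31 with the lower barrier; in SMD acetonitrile lowers this step's barrier.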